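`c1c2[nH]c(=O)c(cc2cc(c1)C)[CH2:7][N:2]([C:3]([c:4]1c(C)ccc[cH:6]1)=[O:1])[CH2:5]c1sccc1`

The rings first: a quinolinone, which is a benzene ring fused to a lactam ring, with a methyl group on its benzene part; a second benzene ring, also carrying a methyl group; and a thiophene. All of them hang off the amide nitrogen N2, and none is joined directly to another. Here it is: `c1c2[nH]c(=O)c(cc2cc(c1)C)[CH2:7][N:2]([C:3]([c:4]1c(C)ccc[cH:6]1)=[O:1])[CH2:5]c1sccc1`. No bond forms or breaks: this is a turn about the carbon-nitrogen bond of a tertiary amide. The turning bond is C3-N2. C3 carries O1 and the methyl-bearing benzene ring, attached through C4. N2 carries C5, the methylene leading to the thiophene, and C7, the methylene leading to the quinolinone, at the ring carbon beside the lactam carbonyl. On that benzene ring, C6 holds a hydrogen, and the other ring carbon beside C4 holds the methyl group, both flanking the carbonyl carbon. OrbMol v2 (a neural network potential) gave both energies and geometries. My questions before reading the shapes: Where do C5 and C7 go? Does C3-N2 stretch on the way up? Does N2 stay flat or fold? Does the ring on C4 sit still or go along? How tall is the barrier?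

C5 and C7 trade places: C5 is on the side of O1 at the start, C7 at the end. The dihedral angle O1-C3-N2-C7 reads 74° at the saddle point, against about 165° at the start and about 0° at the end. At the saddle point the dihedral angle O1-C3-N2-C5 comes to -71°; it is about 0° at the start and about -170° at the end. At the saddle point both groups on N2 lean toward O1, one on each face of the carbonyl plane. Now the turning bond: at the saddle point C3-N2 reads 1.43 Å; it is 1.36 Å at the start and 1.36 Å at the end. On to the folding question: the sum of the three bond angles at N2 goes from 358° at the start to about 350° in the transition structure and to 360° at the end. C3-C4 passes from 1.50 Å at the start to 1.49 Å at the transition state and to 1.50 Å at the end. The group joined through C3-C4 turns as well. The departure from flat about C3-C4 reads about 5° in the transition state, against about 60° at the start and about 65° at the end.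

OrbMol v2 aims to copy ωB97M-V with def2-TZVPD. Time for the energies, the last item on my list. The measure is gas-phase electronic energy, from the starting form. The path goes over a saddle point 19.8 kcal/mol above the start. The path was followed from a single initial conformer. End minus start comes to 0.1 kcal/mol, and the two count as level. Only one of the two ways over the top was computed.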